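How far is the barrier of a step like this one corrected, and what margin do I keep on a further step?

The ring of atoms in which the bonds change comes from the two molecules in this reaction: `COC(=O)[C:1]1=[CH:5]C[CH:4]=[CH:6]1.C[CH:8]=[O:9]>>COC(=O)[C:1]1=[CH:6][C@H:4]2C[C@@H:5]1[C@H:8](C)[O:9]2`.

As drawn, from left to right, this step is a hetero-Diels-Alder reaction of a diene with a heterodienophile.

The diene, `COC(=O)[C:1]1=[CH:5]C[CH:4]=[CH:6]1`, is a five-membered ring of carbon atoms. C1 carries the ester group, C6 links C1 to C4, and C5 and C4 are the two ends of the diene, each bearing one hydrogen and joined through the ring's methylene group. The heterodienophile, `C[CH:8]=[O:9]`, is acetaldehyde: C8 bears a methyl group and a hydrogen and is doubly bonded to O9.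

At the saddle point the reacting atoms C5, C1, C6, C4, O9 and C8 form a ring of six atoms, and the transition state is exo, with methyl as the reference group.

Two bonds form, C5-C8 and C4-O9. C8-O9, C5-C1 and C6-C4 each drop to a single bond, and C1-C6 rises to a double bond.

What is new in the product, `COC(=O)[C:1]1=[CH:6][C@H:4]2C[C@@H:5]1[C@H:8](C)[O:9]2`, is a bridge of O9 and C8 spanning C4 and C5, and C4, C5 and C8 are now drawn as stereocentres.

Both barriers count from the separated molecules, at B3LYP-D3(BJ)/def2-SVP in the gas phase, with geometries and harmonic frequencies of that level; in this class two molecules meet at the saddle point. To the electronic barrier is added the change in zero-point energy, the energy that a molecule's vibrations keep even at absolute zero. For this step the calculation gives 19.4 kcal/mol in electronic energy and 21.9 kcal/mol with zero-point energy: its correction is +2.5 kcal/mol. Among 630 steps of this class the correction runs from +1.4 kcal/mol to +2.5 kcal/mol in four cases of five, with +2.0 kcal/mol as its median; the step told here lies at the upper end of that range. An estimate for a further step of the class: its electronic barrier and 2.0 kcal/mol on top, give or take 0.6 kcal/mol; at least four counted steps in five bear that out. On this step the rule predicts 21.4 kcal/mol, the calculation finds 21.9 kcal/mol, 0.5 kcal/mol away, inside the margin.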